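`C[C:8]#[N+:6][CH-:2][C:3](C#N)=[C:10](C)[CH3:7]>>C/[CH:8]=[N:6]/[CH:2]=[C:3](/C#N)[C:10](C)=[CH2:7]`

`CC(C)[C:3]([CH-:2][N+:6]#[C:8]C)=[C:10](C)[CH3:7]>>CC(C)/[C:3](=[CH:2]/[N:6]=[CH:8]/C)[C:10](C)=[CH2:7]`

The two reactions shown share their class: either one, taken from left to right as drawn, is a [1,6] shift of hydrogen from a methyl group, cis to the dipole on the far carbon of the vinyl group, to the nitrile carbon of a C-vinyl nitrile ylide, giving a 2-azatriene.

The cyano member and the isopropyl member share one chain of atoms, C8, N6, C2, C3, C10, C7, with a methyl group on C8 and a second methyl group on C10. On the left-hand side of each reaction stands a nitrile ylide: C8 is triple-bonded to N6, which carries the positive formal charge; C2 carries the negative formal charge and one hydrogen; C3 is double-bonded to C10; and C7 is a methyl carbon holding H7. On the right-hand side stands an uncharged azatriene, in which C8 carries the former H7 and a double bond to nitrogen. The right-hand side has a bond that the left-hand side lacks, H7-C8, and H7-C7 is gone. C3-C2 rises to a double bond, C7-C10 rises to a double bond, and C10-C3 drops to a single bond. The one group changed is the substituent on C3: a cyano group in the cyano member, an isopropyl group in the isopropyl member. On each side it stands on C3, an atom whose bonds to C2 and C10 change, and further off from C7 and C8, the two carbons that hold H7 on one side or the other.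

The structures of reactants and products were optimised once, at B3LYP-D3(BJ)/def2-SVP, and their harmonic frequencies come from that level too; one definition serves both members: right-hand side less left-hand side, taken between the reactant and the product, each at its lowest located minimum; the reaction energies compared come from the single level B3LYP-D3(BJ)/def2-SVP, for the gas phase; lower means more negative or less positive, and a lower member is named only where the two differ by more than 1.0 kcal/mol; the conditions behind a free energy are an ideal gas at 1 atm for each molecule, and 298.15 K.

In electronic energy the cyano member shows a reaction energy of -21.2 kcal/mol, the isopropyl member one of -23.9 kcal/mol: the isopropyl member is lower in reaction energy by 2.7 kcal/mol.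

The cyano member has a reaction energy of -18.7 kcal/mol in free energy, the isopropyl member one of -22.1 kcal/mol: the isopropyl member is lower in reaction energy by 3.4 kcal/mol.

The difference, the isopropyl member's reaction energy less the cyano member's, is what a formal exchange would cost or give: the isopropyl member's reaction forwards together with the cyano member's backwards.

Between electronic energy and free energy the shifts in reaction energy are +2.5 kcal/mol for the cyano member, +1.8 kcal/mol for the isopropyl member; the difference reads -2.7 kcal/mol in electronic energy and -3.4 kcal/mol in free energy and so changes by 0.7 kcal/mol.

In this class, where 123 pairs of 113 reactions are counted, one reaction energy shifts by 2.1 kcal/mol and a pair's difference by 0.5 kcal/mol (median sizes); in eight pairs out of ten the difference changes by 1.0 kcal/mol at most; ranking is possible in electronic energy for 88 pairs: in free energy the ranking comes out the same in 78, opposite in none, too close to call in 10; this pair was itself counted for the class.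

Given a further pair from this class, carry the difference in electronic energy over unchanged; eight times out of ten the difference in free energy lies within 1.0 kcal/mol of that; the lower member stays the lower in 78 of 88 pairs that can be ranked; for a single reaction energy the median shift is 2.1 kcal/mol: at least twice a difference's 0.5 kcal/mol; whether the harmonic treatment is right in itself, these counts do not say.

Held against that rule, this pair's difference changes by 0.7 kcal/mol, within the rule's 1.0 kcal/mol; the ranking is the same both times: the isopropyl member lies lower in electronic energy and in free energy.

How often such an estimate holds was counted on some computed cases of the class; for further cases it may hold less often.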